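Notes to self on one step. The forecaster could see the structures, the bonds that change, the level and the medium. It could see no number from the calculation: no energy, no distance, no bond order. So start where it started, with the drawing.

The step as drawn: `FC(F)/[C:3](=[CH:1]\CCC[CH:8]=[CH2:2])[CH:7]=[CH2:5]>>FC(F)[C:3]1=[CH:7][CH2:5][CH2:2][C@H:8]2CCC[C@H:1]21`.

As drawn, from left to right, this step is an intramolecular Diels-Alder reaction.

Reading the reactant `[CH2:2]=[CH:8]CCC/[CH:1]=[C:3](/[CH:7]=[CH2:5])C(F)F` by its labels: C5, C7, C3 and C1 make up the conjugated chain of four carbons, with C5 as a methylene end. C3 carries the difluoromethyl group, and C1 carries the chain of three methylene carbons that leads to C8. C8 and C2 are the two carbons of the terminal alkene at the end of that chain, with C2 as its methylene end. Two bonds form, C1-C8 and C5-C2. C3-C7 rises to a double bond. C1-C3 drops to a single bond, C7-C5 drops to a single bond, and C8-C2 drops to a single bond. The product `FC(F)C1=CCC[C@H]2CCC[C@@H]12` holds a six-membered ring fused to a five-membered ring, with the difluoromethyl group on the ring double bond. The transition state on this path is cis.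

From these structures the forecaster reasoned toward a barrier. It thought the difluoromethyl group would do little to lower the climb, as a weak inductive acceptor on a carbon that forms no bond. The forecaster judged that no strong donor or acceptor sat on a reacting carbon. The forecaster expected a barrier typical of a neutral thermal reaction with an unactivated alkene.

For the geometry, the forecaster reasoned that the tether would pull C1 and C8 together, and it expected C1-C8 to be the more advanced bond. The terminal C5-C2 bond between two methylene carbons should trail somewhat. Both distances should lie in the usual range for forming carbon-carbon bonds. The forecaster judged the step to be exothermic but not extremely so, and it concluded that the transition state should sit at a central point of the path.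

Now the calculation. The level is ωB97M-V/def2-TZVP//B3LYP-D3(BJ)/def2-SVP in the gas phase, the energies are given in electronic energy and a barrier is counted from the minimum at the reactant end of the path, unless something else is named. The path runs in one stage.

How high is the climb? Start with the surrounding medium. At B3LYP-D3(BJ)/def2-SVP, in electronic energy, the SMD (solvation model based on density) continuum model of toluene in place of the gas phase moves the barrier, counted from the reactant at its lowest located minimum, by 0.1 kcal/mol: the two values count as about the same. At B3LYP-D3(BJ)/def2-SVP, in electronic energy, the SMD (solvation model based on density) continuum model of acetonitrile in place of the gas phase moves the barrier, counted from the reactant at its lowest located minimum, by 0.0 kcal/mol: the two values count as about the same. Next, the spread over functionals and basis sets. On the geometries optimised at B3LYP-D3(BJ)/def2-SVP, the saddle point's and those of the minima on both sides, the barrier in electronic energy above the minimum at the reactant end of the path in the gas phase comes to 18.1 kcal/mol at B3LYP-D3(BJ)/def2-SVP, 21.2 kcal/mol at B3LYP/6-31G(d), 19.7 kcal/mol at B3LYP-D3(BJ)/def2-TZVP, 22.1 kcal/mol at M06-2X/def2-TZVP and 22.7 kcal/mol at ωB97M-V/def2-TZVP. The blind forecast of 24.0 kcal/mol for the barrier in electronic energy above the minimum at the reactant end of the path at ωB97M-V/def2-TZVP//B3LYP-D3(BJ)/def2-SVP in the gas phase came out 1.3 kcal/mol too high, which counts as a hit. For the energy of the whole step, the calculation has a reaction energy of -45.0 kcal/mol in electronic energy between the minima at the two ends of the path at ωB97M-V/def2-TZVP//B3LYP-D3(BJ)/def2-SVP in the gas phase.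

Turning to the geometry, the optimised saddle point has a C1-C8 distance of 2.33 Å at the transition state. The forecast of 2.18 Å for C1-C8 came out 0.15 Å too short, which counts as a hit. For the other new bond, the same structure has a C5-C2 distance of 2.20 Å. The forecast of 2.30 Å for C5-C2 came out 0.10 Å too long, which counts as a hit. The finished bonds come out as a C1-C8 distance of 1.55 Å at the product end of the path and a C5-C2 distance of 1.53 Å.

How far have the bonds come at the saddle point? Bond orders are Wiberg bond orders in the IAO basis and charges are IAO charges, at B3LYP-D3(BJ)/def2-SVP. The forming pair shows a bond order of 0.31 for C1-C8 at the transition state and a bond order of 0.39 for C5-C2. Inside the conjugated chain stand a bond order of 1.34 for C3-C7, a bond order of 1.47 for C1-C3 and a bond order of 1.50 for C7-C5. The alkene has a bond order of 1.54 for C8-C2. One methylene end has C5 with a charge of -0.28 e at the reactant end of the path and then C5 with a charge of -0.25 e at the transition state. The other has C2 with a charge of -0.29 e at the reactant end of the path and then C2 with a charge of -0.26 e at the transition state. On the scale from reactant to product, C1-C8 has covered 31% of the way to its product bond order, and C5-C2 has covered 38% of the way to its product bond order. The forecast that C1-C8 would be the more advanced bond does not hold: C5-C2 is ahead. On average the two forming bonds stand at 35% of their change in bond order, and the calculation assigns a synchronicity of 0.91 at the transition state. The blind forecast that the transition state would be central does not hold: the transition state is early.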